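Look at the ring, because everything happens inside it. In `C[C:8]1(C)[O:4][C:7](=O)[C:9]1(C)C` the four atoms O4, C7, C9 and C8 are joined in a closed loop. C8 and C9 each carry two methyl groups, and C7 carries the carbonyl oxygen outside the loop. The products are `C[C:8](C)=[C:9](C)C` and `O=[C:7]=[O:4]`.

What has to happen to get there? Read it off the drawing. C9-C7 breaks, and C8-O4 breaks. These two bonds lie opposite one another in the loop. The other two ring bonds stay and take up what is released: C8-C9 rises to a double bond, and C7-O4 rises to a double bond. That gives you the alkene on one side and carbon dioxide on the other.

The drawing leaves several things open, and you can put them as questions. Do the two breaking bonds go together, or one after the other? Where on the path does the transition state lie? How high is the barrier?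

To follow a bond you need a yardstick besides its length, and here charges are IAO charges and bond orders are Wiberg bond orders in the IAO basis. You also need a convention for the energies: the level is B3LYP-D3(BJ)/def2-SVP in the gas phase and the energies are given in electronic energy, unless something else is named; a barrier is counted from the minimum at the reactant end of the path.

Now walk along the path from the lactone end. Keep your eye on the two breaking bonds only, and at each stop read length and bond order side by side. Your stop on the way up: 27% into the stretch of the path in which the bonds change, the electronic energy at B3LYP-D3(BJ)/def2-SVP in the gas phase stands at 23.2 kcal/mol above the minimum at the reactant end of the path; C9-C7 is 1.56 Å long (bond order 0.85), C8-O4 is 1.98 Å long (0.55). Set the carbon-oxygen entry against the carbon-carbon entry there and see for yourself how each one stands.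

Where is the top? In the calculation, the transition state comes at 53% of the stretch of the path in which the bonds change. What does the climb cost? The path's own summit corresponds to a 33.5 kcal/mol barrier in electronic energy above the minimum at the reactant end of the path at B3LYP-D3(BJ)/def2-SVP in the gas phase. A single-point energy on the same geometries yields a 38.5 kcal/mol barrier in electronic energy above the minimum at the reactant end of the path at ωB97M-V/def2-TZVP//B3LYP-D3(BJ)/def2-SVP in the gas phase.

Go past the summit now and look at the same two bonds again. Ask what is still left of each of them on the product side. Your stop on the way down: 77% into the stretch of the path in which the bonds change, the electronic energy at B3LYP-D3(BJ)/def2-SVP in the gas phase stands at 22.3 kcal/mol above the minimum at the reactant end of the path; C9-C7 is 2.03 Å long (bond order 0.24), C8-O4 is 2.37 Å long (0.03). Again, put the two entries next to each other, and then put this stop next to the one you read on the way up.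

That leaves the question of sequence, which you raised at the start. Does the path pause anywhere between the two breakings? The computed profile answers that the path has a single stage. And which of the two breaking bonds goes ahead of the other? As for the sequence, along the path C9-C7 lags behind C8-O4.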